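`C[CH:5]=[N+:7]=[N-:3].C/[N:1]=[CH:6]/CCC#N`

How far along its path from the two partners to the product does the saddle point of this step lie, and where does it stand among the steps of its class?

The ring of atoms in which the bonds change at the saddle point is a ring of five atoms, C5, N7, N3, N1 and C6, and the reaction as drawn is `C[CH:5]=[N+:7]=[N-:3].C/[N:1]=[CH:6]/CCC#N>>C[C@@H:5]1[N:7]=[N:3][N:1](C)[C@@H:6]1CCC#N`. As drawn, from left to right, this step is a 1,3-dipolar cycloaddition of a diazo compound to an imine.

The diazo compound is `C[CH:5]=[N+:7]=[N-:3]`. Its three reacting atoms run in a chain from C5 through N7 to N3. C5 carries a methyl group and one hydrogen, and a double bond joins it to N7. N7, the central nitrogen, bears the formal positive charge, and N3, the terminal nitrogen, bears the formal negative charge.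

The imine is `C/[N:1]=[CH:6]/CCC#N`. N1 carries a methyl group, and a double bond joins it to C6. C6 carries one hydrogen and a chain of two methylene groups that ends in a cyano group. Neither the methyl groups nor that chain belong to the five reacting atoms; they sit directly on C5, N1 and C6.

Two bonds form, and both join one partner to the other. C5-C6 is a new bond between the two carbons. N3-N1 is a new bond between the terminal nitrogen of the diazo compound and the nitrogen of the imine. In the same step, C5-N7 drops to a single bond, and C6-N1 drops to a single bond. N7-N3 is drawn as a double bond on both sides of the arrow.

The product is `C[C@@H:5]1[N:7]=[N:3][N:1](C)[C@@H:6]1CCC#N`. In it, C5, N7, N3, N1 and C6 close a ring. C5 still carries its methyl group and its hydrogen, N1 its methyl group, and C6 its hydrogen and the chain with the cyano group. The formal charges of N7 and N3 are absent from the drawn product. C5 and C6 each carry four different groups there, and each is drawn with a defined configuration.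

Counted from the complex of the two partners, the energies are electronic, at B3LYP-D3(BJ)/def2-SVP in the gas phase; how far a bond has come is measured by the share made of its change in Wiberg bond order from end to end of the path. 19.1 kcal/mol is the barrier, -20.5 kcal/mol the reaction energy. The saddle point has C5-C6 at 2.10 Å (bond order 0.43) and N3-N1 at 2.24 Å (bond order 0.29). The 60 steps of its class, computed alike, have a median of 38% for how far the two forming bonds have come at the saddle point, and eight of ten lie between 33% and 41%; here it is 35% on the mean: this step lies inside that span. Up to a reaction energy of -14.4 kcal/mol, their median, these steps make up the more downhill half, with saddle points at a median of 34%; the other half at 40%: in this class the bonds have come less far at the saddle points of the more downhill steps; this step is of the more downhill half. Three classes, computed alike and ordered by their median reaction energies, each with that median and, behind it, the median of how far the bonds have come at its saddle points: 656 steps of the kind a 1,3-dipolar cycloaddition of a sulfine (a thiocarbonyl oxide) to an alkyne: -56.8 kcal/mol, 30%; this step's own class, 60 steps: -14.4 kcal/mol, 38%; 151 steps of the kind a 1,3-silyl shift of an allylsilane: +4.1 kcal/mol, 51%. Of every 100 steps of this step's class 62 have the bond in C5-C6's place further along at the saddle point, 0 the one in N3-N1's place, and in 38 the two are level or no call can be made; in this step C5-C6 is the further along. A next step of this step's class has 5 points to allow for around the class's median: eight of ten or more of its steps keep within that; less far the more downhill that next step is. At the more reliable ωB97M-V/def2-TZVP the median reaction energy for the 1,3-dipolar cycloaddition of a sulfine to an alkyne would be about -49 kcal/mol in place of -56.8 kcal/mol.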